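Which bonds have to be made and which broken when you read `COC(=O)[CH:5]=[N+:3]=[N-:9].c1ccc(C[C:4]#[CH:7])nc1>>COC(=O)[C@@H:5]1[N:3]=[N:9][CH:7]=[C:4]1Cc1ccccn1` from left to right? Two bonds form, C5-C4 and N9-C7. No bond breaks outright. C5-N3 drops to a single bond, and C4-C7, a triple bond on the left, stands as a double bond on the right. N3 stays bonded to N9 on both sides of the arrow. In the drawn product, C5, N3, N9, C7 and C4 make up a ring of five atoms, with the ester group on C5 and the methylene link to the pyridine ring on C4.

The step drawn here, read from left to right, is a 1,3-dipolar cycloaddition of a diazo compound to an alkyne.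

Where do the geometries come from? The saddle point and the minima on both sides were optimised at B3LYP-D3(BJ)/def2-SVP, and every other level you meet here is a single point on those geometries. At the saddle point the reacting atoms form a ring of five atoms, and the carbonyl group on C5 is s-trans.

Now you have three open questions. What does each change of level do to the barrier of this one saddle point? How high is that barrier at each level? And what is the reaction energy at each of them?

What follows is electronic energy at B3LYP-D3(BJ)/def2-SVP in the gas phase, with each barrier counted from the separated molecules, wherever nothing else is named.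

Start with the shifts, and with the level whose name stands apart from the others: going from B3LYP-D3(BJ)/def2-SVP to M06-2X/6-31G(d)//B3LYP-D3(BJ)/def2-SVP, in electronic energy in the gas phase, raises the barrier, counted from the separated molecules, by 4.0 kcal/mol. Next come two levels that share a functional and differ in basis set. For the first of this pair, going from B3LYP-D3(BJ)/def2-SVP to PBE0-D3(BJ)/def2-SVP//B3LYP-D3(BJ)/def2-SVP, in electronic energy in the gas phase, moves the barrier, counted from the separated molecules, by 0.4 kcal/mol: the two values count as about the same. For the second of the pair, going from B3LYP-D3(BJ)/def2-SVP to PBE0-D3(BJ)/def2-TZVP//B3LYP-D3(BJ)/def2-SVP, in electronic energy in the gas phase, raises the barrier, counted from the separated molecules, by 3.2 kcal/mol. The remaining pair also shares a functional and differs in basis set. Take its first member: going from B3LYP-D3(BJ)/def2-SVP to ωB97X-D/def2-SVP//B3LYP-D3(BJ)/def2-SVP, in electronic energy in the gas phase, raises the barrier, counted from the separated molecules, by 3.9 kcal/mol. And its second member? There, going from B3LYP-D3(BJ)/def2-SVP to ωB97X-D/def2-TZVP//B3LYP-D3(BJ)/def2-SVP, in electronic energy in the gas phase, raises the barrier, counted from the separated molecules, by 8.3 kcal/mol.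

So how high is the barrier itself, level by level? One set of structures, the saddle point and the minima on both sides as optimised at B3LYP-D3(BJ)/def2-SVP, gives a barrier in electronic energy above the separated molecules in the gas phase of 13.8 kcal/mol at B3LYP-D3(BJ)/def2-SVP, 17.8 kcal/mol at M06-2X/6-31G(d), 13.4 kcal/mol at PBE0-D3(BJ)/def2-SVP, 17.0 kcal/mol at PBE0-D3(BJ)/def2-TZVP, 17.7 kcal/mol at ωB97X-D/def2-SVP and 22.1 kcal/mol at ωB97X-D/def2-TZVP.

Now turn to the far end of the path, and set the product `COC(=O)[C@@H]1N=NC=C1Cc1ccccn1` against the two starting molecules `COC(=O)C=[N+]=[N-]` and `C#CCc1ccccn1`. For the geometry's own level, the calculation gives a reaction energy of -48.7 kcal/mol between the separate, relaxed molecules of the two sides, in electronic energy at B3LYP-D3(BJ)/def2-SVP in the gas phase. The level that stood apart comes with a reaction energy of -52.9 kcal/mol between the separate, relaxed molecules of the two sides, in electronic energy at M06-2X/6-31G(d)//B3LYP-D3(BJ)/def2-SVP in the gas phase. The first pair opens with a reaction energy of -56.8 kcal/mol between the separate, relaxed molecules of the two sides, in electronic energy at PBE0-D3(BJ)/def2-SVP//B3LYP-D3(BJ)/def2-SVP in the gas phase. Its second member has a reaction energy of -52.1 kcal/mol between the separate, relaxed molecules of the two sides, in electronic energy at PBE0-D3(BJ)/def2-TZVP//B3LYP-D3(BJ)/def2-SVP in the gas phase. The remaining pair opens with a reaction energy of -54.4 kcal/mol between the separate, relaxed molecules of the two sides, in electronic energy at ωB97X-D/def2-SVP//B3LYP-D3(BJ)/def2-SVP in the gas phase. Its second member brings you to a reaction energy of -48.2 kcal/mol between the separate, relaxed molecules of the two sides, in electronic energy at ωB97X-D/def2-TZVP//B3LYP-D3(BJ)/def2-SVP in the gas phase.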